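`C[C:7]#[N+:5][CH2-:9].C/[CH:1]=[CH:2]\CC#N>>C[C:7]1=[N:5][CH2:9][C@@H:2](CC#N)[C@H:1]1C`

`C[C:7]#[N+:5][CH2-:9].C/[CH:1]=[CH:2]\C(F)(F)F>>C[C:7]1=[N:5][CH2:9][C@H:2](C(F)(F)F)[C@@H:1]1C`

The two reactions shown share their class: either one, taken from left to right as drawn, is a 1,3-dipolar cycloaddition of a nitrile ylide to an alkene.

The single change between the two structures is the group on C2: cyanomethyl in the cyanomethyl member, trifluoromethyl in the trifluoromethyl member. Left-hand side of each: two separate molecules. One is the nitrile ylide, identical in both, a chain running from a methyl group through C7 and N5 to the methylene end C9, with the carbon-nitrogen triple bond in it, formal plus on N5 and formal minus on C9. The other is the alkene, with C1 and C2 as its double-bonded carbons and a methyl group on C1. Right-hand side: one neutral molecule, a five-membered ring of C7, N5, C9, C2 and C1. Two bonds form, the same in both members: C7-C1 and C9-C2. C1-C2 drops to a single bond, and the triple bond of the ylide is a carbon-nitrogen double bond in the ring. No link between two atoms is gone entirely. Now the changed group: C2 is itself an atom whose bonds change, an alkene carbon on the left, a ring carbon bonded to C1 and C9 on the right. In the trifluoromethyl member the carbon bearing the three fluorines stands directly on C2. In the cyanomethyl member a methylene stands on C2, and the cyano group sits on that methylene, one atom further off.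

What is compared throughout is the electronic reaction energy at B3LYP-D3(BJ)/def2-SVP; the same structures, those optimised in the gas phase, are used in both media; a difference of 1.0 kcal/mol or less is too close to call; above that, the lower reaction energy is the more negative or less positive one; both reaction energies are defined alike: the difference between the separate, relaxed molecules of the two sides, with the left-hand side subtracted.

The cyanomethyl member's reaction energy in the gas phase amounts to -72.0 kcal/mol, the trifluoromethyl member's to -74.1 kcal/mol; the two differ by 2.1 kcal/mol, with the trifluoromethyl member the lower.

The cyanomethyl member has a reaction energy of -71.9 kcal/mol in a conductor-like polarizable continuum model of acetonitrile, the trifluoromethyl member one of -74.2 kcal/mol; the difference comes to 2.3 kcal/mol, and the lower value belongs to the trifluoromethyl member.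

The trifluoromethyl member's reaction energy less the cyanomethyl member's equals the energy of an exchange on paper, in which the trifluoromethyl member's reaction runs forwards and the cyanomethyl member's backwards.

The shifts from the gas phase to the conductor-like model of acetonitrile are +0.1 kcal/mol (the cyanomethyl member) and -0.1 kcal/mol (the trifluoromethyl member); that takes the difference from -2.1 kcal/mol to -2.3 kcal/mol: a change of 0.2 kcal/mol.

For 328 counted pairs from 315 reactions of the class, a reaction energy shifts by 0.5 kcal/mol in the median, a difference by 0.4 kcal/mol (sizes only); eight in ten differences change by 0.7 kcal/mol at most; for the 225 pairs that can be ranked in the gas phase, the ranking in the conductor-like model of acetonitrile is the same in 216, reversed in none and too close to call in 9; this pair was itself counted for the class.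

Looking ahead to the next pair of this class, take the difference in the conductor-like model of acetonitrile to be its value in the gas phase: within 0.7 kcal/mol of that value eight times out of ten; the lower member stays the lower in 216 of 225 pairs that can be ranked; for a single reaction energy the median shift is 0.5 kcal/mol: above a difference's 0.4 kcal/mol, yet under twice that; the accuracy of the continuum model is not what these counts test.

This pair's own difference changes by 0.2 kcal/mol between the two settings, within the rule's 0.7 kcal/mol; and the trifluoromethyl member keeps the lower reaction energy from the gas phase to the conductor-like model of acetonitrile.

How often such an estimate holds was counted on some computed cases of the class; for further cases it may hold less often.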